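At the reactant end of the path the molecule is `C[C:6]1([C-:3]=[NH2+:1])[NH:2][C:5]1(C)[NH2:7]`, with every bond still as drawn. A three-membered ring joins C6, N2 and C5. C6 carries a methyl group and the side chain in which C3, drawn with a negative formal charge, is doubly bonded to N1, drawn with a positive one. C5 carries a methyl group and the amino nitrogen N7. The product is the open chain `[H]/[N:2]=[C:5](\C)[C:6](C)=[C:3]([NH2:7])[NH2:1]`. In it N7 sits on C3 beside N1, C3 is doubly bonded to C6, and C5 is doubly bonded to N2.

Reading one structure against the other gives the bonds that must change. C3-N7 forms. C5-N7 breaks. C6-N2 breaks, so the three-membered ring opens. In the drawn structures C3-N1 drops to a single bond, C3-C6 rises to a double bond and C5-N2 rises to a double bond. The amino group thus passes from C5 to C3, and the reacting atoms form a ring of five atoms at the transition state.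

Three questions are open. Where along the path does the transition state lie? How high is it? Is N7 released by C5 as it is taken up by C3, or do these changes come one after the other?

Two conventions are needed for what comes next: the bond orders are of Wiberg's kind, in the IAO basis and the charges are IAO charges. For the energies, energies are given in electronic energy at B3LYP-D3(BJ)/def2-SVP in the gas phase, unless something else is named, and a barrier is counted from the minimum at the reactant end of the path.

The place to look is N7, held between C5 and C3, and the ring bond from C6 to N2. As to the location of the saddle point, the transition state lies at 37% of the stretch of the path in which the bonds change. The calculation gives the following there: at 37% of the stretch of the path in which the bonds change the electronic energy at B3LYP-D3(BJ)/def2-SVP in the gas phase is 33.1 kcal/mol above the minimum at the reactant end of the path, with C3-N7 at 1.81 Å (bond order 0.56), C5-N7 at 1.51 Å (0.89), C6-N2 at 2.07 Å (0.41). The climb comes out as a barrier of 33.1 kcal/mol in electronic energy above the minimum at the reactant end of the path at B3LYP-D3(BJ)/def2-SVP in the gas phase. A single-point energy on the same geometry gives a barrier of 37.9 kcal/mol in electronic energy above the minimum at the reactant end of the path at ωB97M-V/def2-TZVP//B3LYP-D3(BJ)/def2-SVP in the gas phase.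

Beyond the saddle point the bond to watch is the one that still holds N7 to C5. According to the calculation, at 75% of the stretch of the path in which the bonds change the electronic energy at B3LYP-D3(BJ)/def2-SVP in the gas phase is 9.4 kcal/mol above the minimum at the reactant end of the path, with C3-N7 at 1.50 Å (bond order 0.92), C5-N7 at 1.86 Å (0.34), C6-N2 at 2.31 Å (0.05).

What remains is the question of sequence for the two bonds to N7. On this the calculation finds that along the path C3-N7 changes before C5-N7.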